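`O=[C:9]=[CH:8]Cl.CC(C)(C)[CH:3]=[O:5]>>CC(C)(C)[C@H:3]1[C@H:8](Cl)[C:9](=O)[O:5]1`

`O=[C:9]=[CH:8]F.CC(C)(C)[CH:3]=[O:5]>>CC(C)(C)[C@H:3]1[C@H:8](F)[C:9](=O)[O:5]1`

As drawn, from left to right, either reaction is a [2+2] cycloaddition of a ketene with a carbonyl compound to a beta-lactone.

Both reactions share one carbonyl partner, an aldehyde whose carbonyl carbon C3 bears a tert-butyl group and one hydrogen, with O5 as its carbonyl oxygen. The other partner in each is a ketene: its central carbon C9 carries a double bond to oxygen and a double bond to C8, and C8 carries one hydrogen and one halogen. Two bonds form in both reactions, C8-C3 and C9-O5, and none breaks. C8-C9 drops to a single bond, and C3-O5 drops to a single bond. Each product contains a four-membered ring of three carbons and one oxygen. The ketene oxygen remains a carbonyl oxygen on C9, outside the ring, and the tert-butyl group remains on C3. The one group that is changed is the halogen on C8: chlorine in the chloro member, fluorine in the fluoro member. It sits directly on C8, an atom that gains a bond. The halogen remains on C8 in the product, so the chloro member gives a chlorinated beta-lactone and the fluoro member a fluorinated one, with C3 and C8 drawn as stereocentres in both.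

Every barrier below is an electronic energy in the gas phase; a gap is called only where it is larger than 1.0 kcal/mol; both levels use one set of geometries, optimised at B3LYP-D3(BJ)/def2-SVP; a barrier means, for both members, the height above the separated molecules.

At B3LYP-D3(BJ)/def2-SVP, the chloro member has a barrier of 11.7 kcal/mol and the fluoro member one of 7.2 kcal/mol: the fluoro member has the lower barrier, by 4.5 kcal/mol.

At ωB97M-V/def2-TZVP the barrier is 15.9 kcal/mol for the chloro member and 11.0 kcal/mol for the fluoro member: the fluoro member has the lower barrier, by 4.9 kcal/mol.

Set against B3LYP-D3(BJ)/def2-SVP, ωB97M-V/def2-TZVP moves the chloro member's barrier by +4.2 kcal/mol and the fluoro member's by +3.8 kcal/mol; the fluoro member's barrier less the chloro member's makes a gap of -4.5 kcal/mol before the change and of -4.9 kcal/mol after, a move of 0.4 kcal/mol.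

Among 461 counted pairs that 357 reactions of the class form, a single barrier moves by a median of 4.7 kcal/mol, the gap of a pair by a median of 0.7 kcal/mol, signs left aside; eight of ten gaps stay within 1.5 kcal/mol; among the 338 pairs with a called gap at B3LYP-D3(BJ)/def2-SVP the order is the same at ωB97M-V/def2-TZVP for 306, the other way round for 4 and too close to call for 28; this pair is among those counted.

Where a further pair of the class comes in, the gap at ωB97M-V/def2-TZVP is estimated as the gap at B3LYP-D3(BJ)/def2-SVP, plus or minus 1.5 kcal/mol in eight cases of ten; a single barrier is another matter: its median move, 4.7 kcal/mol, is at least twice the gap's, 0.7 kcal/mol; these numbers leave aside how near either level comes to the truth.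

For this pair the gap's move is 0.4 kcal/mol: within the 1.5 kcal/mol that covers eight cases of ten; the fluoro member has the lower barrier at B3LYP-D3(BJ)/def2-SVP and at ωB97M-V/def2-TZVP alike: the order holds.

How often such an estimate holds was counted on some computed cases of the class; for further cases it may hold less often.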